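`C[S@:1](=[O:6])[C@@H:9]1C(=O)CCC[CH2:2]1`

On the reactant, C9 carries the sulfinyl group: its sulfur, S1, is bonded to C9, to a methyl group and to the oxygen O6. C9 also bears one hydrogen, and its two ring neighbours are the ketone carbon and C2. C2 is a methylene carbon, and H2 is one of its two hydrogens. The ring is a cyclohexanone, six carbons counting the ketone carbon. S1 and C9 are both drawn with a defined configuration. The step as drawn: `C[S@:1](=[O:6])[C@@H:9]1C(=O)CCC[CH2:2]1>>C[S:1][OH:6].O=C1CCC[CH:2]=[CH:9]1`. The step drawn here, read from left to right, is a sulfoxide syn elimination. One molecule stands on the left and two on the right, and nothing from outside enters. Two bonds break, H2-C2 and C9-S1. One bond forms, H2-O6: the hydrogen taken from C2 ends up on the sulfinyl oxygen, and that oxygen stays bonded to S1. C2-C9 rises to a double bond, and S1-O6 drops to a single bond. The hydrogen on C9, the other hydrogen on C2, the ketone group and the three methylene carbons of the ring between the ketone carbon and C2 are drawn unchanged. On the right, the ring is a cyclohexenone whose new double bond lies directly next to the ketone carbon, and the sulfur fragment leaves as methanesulfenic acid, with S1 bearing just the methyl group and O6, and O6 bearing the former H2. Neither product has a stereocentre at C9 or S1.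

B3LYP-D3(BJ)/def2-SVP, gas phase, for energies, geometries and harmonic frequencies alike; in this class one molecule passes through the saddle point, and both barriers count from the reactant at its lowest located minimum. Zero-point energy is what a molecule's vibrations keep at absolute zero; a barrier takes in its change from starting point to saddle point. A correction of -3.7 kcal/mol leads from 18.2 kcal/mol in electronic energy to 14.5 kcal/mol with zero-point energy. Four in five of 66 counted reactions of the class show a correction from -4.3 kcal/mol to -3.6 kcal/mol, median -4.0 kcal/mol. Among these reactions a correction of -4.0 kcal/mol brought the electronic barrier to the one with zero-point energy, within a margin of 0.4 kcal/mol, in at least four cases in five. What the median correction gives here, 14.2 kcal/mol, misses the computed 14.5 kcal/mol by 0.3 kcal/mol: inside the margin. B3LYP-D3(BJ)/def2-SVP puts this step's electronic barrier too low: on the same geometries ωB97M-V/def2-TZVP gives 33.3 kcal/mol.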